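A: Take `COc1cccc([C:1](=[O:7])/[CH:3]=[C:2](/C)[O:8][CH:9]=O)c1>>COc1cccc(/[C:1]([O:7][CH:9]=O)=[CH:3]/[C:2](C)=[O:8])c1`: O7-C9 has to form and O8-C9 has to break, and C9 is the atom that both bonds share.

B: What is C9 as drawn?

A: It is the carbon of a formyl group. It bears one hydrogen, a doubly bonded oxygen without a label, and O8.

B: And the oxygen that receives it?

A: O7 is the carbonyl oxygen on C1, and C1 also carries the aryl ring. That ring bears a methoxy group in the meta position.

B: So the formyl group passes from one oxygen to the other, with C1, C3 and C2 as the chain between them?

A: Yes. In the reactant, C1 is a ketone carbon, C3 is joined to C2 by a double bond, and C2 carries a methyl group and O8.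

B: What must happen along that chain when the formyl group changes oxygen?

A: C1-C3 rises to a double bond and C2-O8 rises to a double bond. O7-C1 drops to a single bond, and C3-C2 drops to a single bond.

B: Which structure does that leave?

A: C2 is now the ketone carbon, with O8 as its carbonyl oxygen. C1 bears the aryl ring, O7 and the double bond to C3, and O7 carries the formyl group.

B: Do the substituents take part in any of this?

A: C3 keeps its hydrogen, C2 keeps its methyl group, and C1 keeps the aryl ring. Each side of the arrow holds one ketone, one carbon-carbon double bond and one formyl ester.

B: How high is the barrier to this transfer?

A: Energies are electronic, at B3LYP-D3(BJ)/def2-SVP; the barrier is counted from the minimum at the reactant end of the path; each number in a solvent rests on single points at the gas-phase geometries and is set against the gas phase; 0.5 kcal/mol or less counts as about the same.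

B: The calculation finds a barrier of 10.2 kcal/mol in the gas phase.

A: Acetonitrile leaves the barrier unchanged to the tenth of a kcal/mol in the conductor-like model and lowers it by 0.3 kcal/mol in SMD: both count as about the same as in the gas phase.

B: Toluene leaves the barrier unchanged to the tenth of a kcal/mol in the conductor-like model and lowers it by 0.4 kcal/mol in SMD: both count as about the same as in the gas phase.

A: Acetonitrile and toluene leave the barrier about where the other does, 0.0 kcal/mol apart, both in the conductor-like model.

B: Charges are IAO charges.

A: The labelled atoms as drawn are the carbonyl oxygen O7, its carbon C1, the chain atoms C3 and C2, the ester oxygen O8 and the formyl carbon C9; O7-C9 forms, O8-C9 breaks, and C1-C3, C2-O8, O7-C1 and C3-C2 change bond order.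

B: Signs aside, the labelled atoms bear 0.11 e more charge at the transition state than at the reactant end of the path.

A: Of every 100 steps computed alike whose labelled atoms bear over 0.10 e more charge, signs aside, at the transition state, acetonitrile in the conductor-like model lowers the barrier in 62, leaves it about the same in 21 and raises it in 17: this step is one of the 21 with about the same barrier; in SMD acetonitrile leaves this step's barrier about the same.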